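`C1CC1[C:3]#[N+:9][O-:7].C1[CH:5]=[CH:8]1`

As drawn, a cyclopropyl group sits on C3 of the nitrile oxide, and one methylene carbon links C5 and C8 of the alkene: `C1CC1[C:3]#[N+:9][O-:7].C1[CH:5]=[CH:8]1>>C1CC1[C:3]1=[N:9][O:7][C@H:8]2C[C@@H:5]12`. The step drawn here, read from left to right, is a 1,3-dipolar cycloaddition of a nitrile oxide to an alkene. The nitrile oxide, `[O-:7][N+:9]#[C:3]C1CC1`, has C3 joined to N9 by a triple bond, with a formal positive charge on N9 and a formal negative charge on O7. The alkene, `[CH:8]1=[CH:5]C1`, is cyclopropene, a three-membered ring whose C5-C8 double bond carries one hydrogen at each end. Two bonds form: C3-C5 and O7-C8. C5-C8 drops to a single bond, and C3-N9 is drawn as a double bond in the product, `C1CC1[C:3]1=[N:9][O:7][C@H:8]2C[C@@H:5]12`, which carries no formal charges. C3, N9, O7, C8 and C5 make up its five-membered ring, which shares C5-C8 with a three-membered ring holding the methylene carbon. Every barrier is taken from the separated molecules; all barriers rest on electronic energies from B3LYP-D3(BJ)/def2-SVP; every structure stays as optimised in the gas phase; a solvent model changes the energy alone. This step has a barrier of 5.6 kcal/mol in the gas phase and one of 6.8 kcal/mol in a conductor-like polarizable continuum model of acetonitrile: a change of +1.2 kcal/mol. Taking the 1,540 counted steps of the class together, the barrier shifts by a median of +1.6 kcal/mol, in eight of ten steps by +0.8 kcal/mol to +3.0 kcal/mol; this step, itself counted, lies within that span. Where a further step of this class comes in, add 1.6 kcal/mol to its barrier in the gas phase to estimate the one in the conductor-like model of acetonitrile, in most cases within 1.4 kcal/mol (so far does the span reach from its median); the margin is on the shift alone, not on how true the continuum model is; the margin of this class is larger than half of its median shift (1.4 kcal/mol against 1.6 kcal/mol): in eight of ten counted steps the barrier shifts the same way, by +0.8 kcal/mol at one end and +3.0 kcal/mol at the other. Taking this step as the case, 5.6 kcal/mol plus 1.6 kcal/mol is 7.2 kcal/mol, beside 6.8 kcal/mol computed in the conductor-like model of acetonitrile, and that leaves 0.4 kcal/mol, inside the margin; the barrier in the gas phase, left as it is, lies 1.2 kcal/mol from the value computed in the conductor-like model of acetonitrile.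

How often such an estimate holds was counted on some computed cases of the class; for further cases it may hold less often.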